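The reaction `[H]/[N:1]=[N:3]\C.C[C:2](=O)[NH2:9]>>C[N:3]([NH:1][NH2:9])[C:2](C)=O` brings together two small molecules. In `[H]/[N:1]=[N:3]\C` the nitrogen N1 carries a hydrogen and is doubly bonded to N3, which carries a methyl group. In `C[C:2](=O)[NH2:9]` the carbonyl carbon C2 holds a methyl group, the carbonyl oxygen and the amino nitrogen N9. In the product `C[N:3]([NH:1][NH2:9])[C:2](C)=O` the acetyl carbon C2 is attached to N3, and the amino nitrogen N9 sits at the end of a chain of three nitrogen atoms, bonded to N1. The drawn structures therefore fix the list of changes. N3-C2 forms, and N1-N9 forms. C2-N9 breaks. N3-N1 drops to a single bond. The amide bond of the acetamide is thus opened, and its two ends are placed on the two nitrogen atoms of the double bond. The four atoms N1, N3, C2 and N9 are the only ones whose bonding changes, and at the transition state the reacting atoms form a ring of four atoms.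

Several things are left open by the drawing. How high is the barrier of such an exchange? Where on the path does the transition state lie? Does the path pass through one stage or through several? How do the two bonds at C2 stand at the saddle point?

Two conventions come in here. For the bonding, the charges are IAO charges and the bond orders are of Wiberg's kind, in the IAO basis. For the energies, what follows is electronic energy at B3LYP-D3(BJ)/def2-SVP in the gas phase wherever nothing else is named, with each barrier counted from the complex of the two partners.

The walk along the path starts on the reactant side, and the things to look at there are the two contacts that are to become bonds and the amide bond C2-N9. In the calculation, at 25% of the stretch of the path in which the bonds change the electronic energy at B3LYP-D3(BJ)/def2-SVP in the gas phase is 50.5 kcal/mol above the complex of the two partners, with N3-C2 at 1.94 Å (bond order 0.27), N1-N9 at 2.09 Å (0.17), C2-N9 at 1.54 Å (0.90).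

The next thing to ask about is the top of the profile. On its position, the transition state comes at 47% of the stretch of the path in which the bonds change. The saddle point stands for a 66.2 kcal/mol barrier in electronic energy above the complex of the two partners at B3LYP-D3(BJ)/def2-SVP in the gas phase. A single-point energy on the same geometry yields a 70.1 kcal/mol barrier in electronic energy above the complex of the two partners at ωB97M-V/def2-TZVP//B3LYP-D3(BJ)/def2-SVP in the gas phase. Judged by how far the bond changes have come, the transition state is central. For the two bonds that meet at the carbonyl carbon, N3-C2 and C2-N9 are about equally far along at the transition state. On the question of stages, the path runs in one stage.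

Beyond the saddle point the same three distances are worth a second look, now from the product side, where the amino nitrogen N9 is leaving the carbonyl carbon and the chain of three nitrogen atoms is being set up. On that side of the profile, at 76% of the stretch of the path in which the bonds change the electronic energy at B3LYP-D3(BJ)/def2-SVP in the gas phase is 41.0 kcal/mol above the complex of the two partners, with N3-C2 at 1.52 Å (bond order 0.88), N1-N9 at 1.46 Å (1.01), C2-N9 at 1.98 Å (0.23).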